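Look at what sits on the reacting atoms in `CO[C:1](OC)=[C:7]=O.C[C:2]#[CH:5]>>CO[C:1]1(OC)[C:7](=O)[C:2](C)=[CH:5]1`. Which groups do you find there? In the ketene `CO[C:1](=[C:7]=O)OC`, C1 carries two methoxy groups, C7 carries a doubly bonded oxygen, and a double bond joins C1 to C7. In the alkyne `[CH:5]#[C:2]C`, C2 carries a methyl group, C5 carries one hydrogen, and a triple bond joins the two.

The step drawn here, read from left to right, is a [2+2] cycloaddition of a ketene with an alkyne to a cyclobutenone.

What do you see on the product side? The product `CO[C:1]1(OC)[CH:5]=[C:2](C)[C:7]1=O` is a ketone built on a four-membered carbon ring. Which bonds are new there? You can find two: C1-C5 forms between the methoxy-bearing carbon of the ketene and the hydrogen-bearing carbon of the alkyne, and C7-C2 forms between the oxygen-bearing carbon of the ketene and the methyl-bearing carbon of the alkyne. And which bonds are gone? None breaks outright. C1-C7 drops to a single bond, and C2-C5, a triple bond on the left, is a double bond on the right. Now count the bonds at C1: you have four single bonds, two to oxygen and two to carbon.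

One set of geometries, optimised at B3LYP-D3(BJ)/def2-SVP, serves both levels; all energies are electronic energies in the gas phase; a reaction energy is the difference between the separate, relaxed molecules of the two sides. This step's reaction energy is -59.7 kcal/mol at B3LYP-D3(BJ)/def2-SVP and -59.4 kcal/mol at ωB97M-V/def2-TZVP: a shift of +0.3 kcal/mol. Among the 76 steps counted for this class, the median shift is +2.2 kcal/mol and eight of ten fall between +0.3 kcal/mol and +3.5 kcal/mol; this step is among those counted and lies at the lower end of that span. As to a further step of the class, the estimate of the reaction energy at ωB97M-V/def2-TZVP is the value at B3LYP-D3(BJ)/def2-SVP plus 2.2 kcal/mol, give or take 1.9 kcal/mol, as far as that span reaches from the median; the margin tells how well the one level can stand in for the other in this class, not how accurate either is. This step by the rule: -59.7 kcal/mol plus 2.2 kcal/mol comes to -57.5 kcal/mol, where ωB97M-V/def2-TZVP gives -59.4 kcal/mol, 1.9 kcal/mol away, inside the margin.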